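`c1c[n:9][c:1]([N:7]=[N+:5]=[N-:8])o1`

Start with what sits on the reacting atoms: C1 bears the azide group and stands between the ring oxygen and N9. Here is the step as drawn: `c1c[n:9][c:1]([N:7]=[N+:5]=[N-:8])o1>>c1c[n:9]2[n:8][n:5][n:7][c:1]2o1`. The open molecule has one five-membered ring, and the product has a second five-membered ring fused onto it. What has to happen? The terminal azide nitrogen N8 meets N9, and N9-N8 forms as a new bond. The step drawn here, read from left to right, is an azide-tetrazole ring closure.

What would you expect from the structures alone? The forecaster reasoned that the azide would have to bend to bring N8 to the lone pair on N9. It thought that this bending would make up much of the barrier, along with a weakly nucleophilic N9. The forecaster expected a small rotational cost on top of that. It argued that the ring oxygen would stabilise the open azide. It also judged that fusing the new ring would cost energy at the shared edge. The forecaster expected a moderate barrier and a closed form lying mildly above the open azide.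

Now you need a convention for the numbers. Energies are given in electronic energy at ωB97M-V/def2-TZVP//B3LYP-D3(BJ)/def2-SVP in the gas phase, unless something else is named, and a barrier is counted from the reactant at its lowest located minimum.

How high is the barrier, then? The calculation gives a barrier of 27.3 kcal/mol in electronic energy above the reactant at its lowest located minimum at ωB97M-V/def2-TZVP//B3LYP-D3(BJ)/def2-SVP in the gas phase. The blind forecast of 24.0 kcal/mol for the barrier in electronic energy above the reactant at its lowest located minimum at ωB97M-V/def2-TZVP//B3LYP-D3(BJ)/def2-SVP in the gas phase came out 3.3 kcal/mol too low.

Can you count from another starting point? Take the end of the path itself, and you have a barrier of 27.3 kcal/mol in electronic energy above the minimum at the reactant end of the path at ωB97M-V/def2-TZVP//B3LYP-D3(BJ)/def2-SVP in the gas phase.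

Now keep the geometries and change the method. On the geometries optimised at B3LYP-D3(BJ)/def2-SVP, the saddle point's and those of the minima on both sides, the barrier in electronic energy above the reactant at its lowest located minimum in the gas phase comes to 29.5 kcal/mol at B3LYP-D3(BJ)/def2-SVP, 30.7 kcal/mol at M06-2X/6-311+G(d,p), 31.4 kcal/mol at M06-2X/def2-TZVP, 29.3 kcal/mol at ωB97X-D/6-311+G(d,p) and 27.3 kcal/mol at ωB97M-V/def2-TZVP. How does each compare with the level of the geometries? Set against B3LYP-D3(BJ)/def2-SVP, M06-2X/6-311+G(d,p)//B3LYP-D3(BJ)/def2-SVP raises the barrier, counted from the reactant at its lowest located minimum, by 1.2 kcal/mol, both in electronic energy in the gas phase. Next, set against B3LYP-D3(BJ)/def2-SVP, M06-2X/def2-TZVP//B3LYP-D3(BJ)/def2-SVP raises the barrier, counted from the reactant at its lowest located minimum, by 1.9 kcal/mol, both in electronic energy in the gas phase. Then, set against B3LYP-D3(BJ)/def2-SVP, ωB97X-D/6-311+G(d,p)//B3LYP-D3(BJ)/def2-SVP moves the barrier, counted from the reactant at its lowest located minimum, by 0.2 kcal/mol, which counts as about the same, both in electronic energy in the gas phase.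

What happens when you surround the molecule with a continuum? Take the four models in turn. First, going from the gas phase to a conductor-like polarizable continuum model of toluene at B3LYP-D3(BJ)/def2-SVP, in electronic energy, moves the barrier, counted from the reactant at its lowest located minimum, by 0.5 kcal/mol, which counts as about the same. Second, going from the gas phase to the SMD (solvation model based on density) continuum model of toluene at B3LYP-D3(BJ)/def2-SVP, in electronic energy, lowers the barrier, counted from the reactant at its lowest located minimum, by 1.4 kcal/mol. Third, going from the gas phase to a conductor-like polarizable continuum model of acetonitrile at B3LYP-D3(BJ)/def2-SVP, in electronic energy, lowers the barrier, counted from the reactant at its lowest located minimum, by 1.1 kcal/mol. Fourth, going from the gas phase to the SMD (solvation model based on density) continuum model of acetonitrile at B3LYP-D3(BJ)/def2-SVP, in electronic energy, lowers the barrier, counted from the reactant at its lowest located minimum, by 2.0 kcal/mol.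

Where does the step lead? The closure has a 9.0 kcal/mol reaction energy in electronic energy between the minima at the two ends of the path at ωB97M-V/def2-TZVP//B3LYP-D3(BJ)/def2-SVP in the gas phase. The geometry's own level has a 15.4 kcal/mol reaction energy in electronic energy between the minima at the two ends of the path at B3LYP-D3(BJ)/def2-SVP in the gas phase. The two sides show a 9.0 kcal/mol reaction energy in electronic energy between the separate, relaxed molecules of the two sides at ωB97M-V/def2-TZVP//B3LYP-D3(BJ)/def2-SVP in the gas phase. The blind forecast of 4.0 kcal/mol for the reaction energy in electronic energy between the separate, relaxed molecules of the two sides at ωB97M-V/def2-TZVP//B3LYP-D3(BJ)/def2-SVP in the gas phase came out 5.0 kcal/mol too low.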